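`[CH:1]#[N+:3][CH2-:8].COB(OC)[CH:2]=[CH2:5]`

Let us start with the bonds on the board. Two have to be made: C1-C5 and C8-C2. As drawn, none has to break outright, and C5-C2 drops to a single bond. We write the reaction out in full, so that we can point at each atom: `[CH:1]#[N+:3][CH2-:8].COB(OC)[CH:2]=[CH2:5]>>COB(OC)[C@@H:2]1[CH2:8][N:3]=[CH:1][CH2:5]1`. As drawn, from left to right, this step is a 1,3-dipolar cycloaddition of a nitrile ylide to an alkene.

Take the left molecule atom by atom. In `[CH:1]#[N+:3][CH2-:8]` we have a chain of three heavy atoms: C1 carries one hydrogen and a triple bond to N3, N3 bears the formal positive charge, and C8 is a methylene end with the formal negative charge. Now the right molecule, `COB(OC)[CH:2]=[CH2:5]`. C2 carries the boron with its two methoxy groups and is double bonded to C5, the methylene end of the alkene. Each new bond joins one end of the three-atom chain to one end of the alkene: C1 goes to C5, and C8 goes to C2. Now we walk around the drawn product, `COB(OC)[C@@H:2]1[CH2:8][N:3]=[CH:1][CH2:5]1`. C8 keeps its link to N3, and C1 keeps its link to N3 as well, now as a double bond. C5 and C2 are ring neighbours joined by a single bond. The drawn product has a five-membered ring, with the boron group as a substituent on it.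

Two conventions go on the board now, and we use them from here on. Charges are IAO charges and bond orders are Wiberg bond orders in the IAO basis. The setting, unless another is named: electronic energy, B3LYP-D3(BJ)/def2-SVP, the gas phase, with a barrier measured from the complex of the two partners.

Where does the transition state lie? The transition state lies at 25% of the stretch of the path in which the bonds change. How far have the two forming bonds changed at that transition state? At the transition state the two forming bonds stand, on average, at 20% of their change in bond order; under 40% counts as early and over 60% as late, so it is early; the per cent of the stretch measures something else, the place on the way. How high does the transition state stand? The calculation gives a barrier of 3.4 kcal/mol at B3LYP-D3(BJ)/def2-SVP in the gas phase, in electronic energy, above the complex of the two partners. Beside it stands a barrier of 4.8 kcal/mol at ωB97M-V/def2-TZVP//B3LYP-D3(BJ)/def2-SVP in the gas phase, in electronic energy, above the complex of the two partners.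

The bonds to watch remain C1-C5 and C8-C2. What do C1-C5 and C8-C2 look like past the transition state? The point at 51% of the stretch of the path in which the bonds change has an electronic energy at B3LYP-D3(BJ)/def2-SVP in the gas phase of 6.0 kcal/mol below the complex of the two partners, with 1.96 Å for C1-C5 (bond order 0.66), 2.44 Å for C8-C2 (0.44). We stay with C1 and C5, and with C8 and C2. Then the point at 99% of that stretch has an energy of -55.1 kcal/mol, with 1.52 Å for C1-C5 (bond order 1.00), 1.77 Å for C8-C2 (0.87). At 99% of that stretch the path is not yet at its end: the energy there lies 9.2 kcal/mol above the minimum at the product end of the path. The calculation finds a -64.3 kcal/mol reaction energy at B3LYP-D3(BJ)/def2-SVP in the gas phase, in electronic energy, between the minima at the two ends of the path. For steps of this kind the more reliable ωB97M-V/def2-TZVP puts the reaction energy about 8 kcal/mol lower than B3LYP-D3(BJ)/def2-SVP does, which would make it about -72 kcal/mol for this step.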